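`C[SiH:9](C)[CH2:3]/[CH:4]=[CH:7]/C(F)(F)F`

Si9-C7 has to form and Si9-C3 has to break in `C[SiH:9](C)[CH2:3]/[CH:4]=[CH:7]/C(F)(F)F>>C[SiH:9](C)[C@H:7](C(F)(F)F)[CH:4]=[CH2:3]`. The step drawn here, read from left to right, is a 1,3-silyl shift of an allylsilane.

Start with the reactant, `C[SiH:9](C)[CH2:3]/[CH:4]=[CH:7]/C(F)(F)F`. Si9 is a silicon atom carrying two methyl groups and one hydrogen, and its fourth bond goes to C3. C3 is a methylene carbon joined to C4. C4 carries one hydrogen and is double-bonded to C7. C7 carries one hydrogen and the trifluoromethyl group. The alkene is drawn trans, with the silylmethyl group on C4 and the trifluoromethyl group on C7 across the double bond from each other. The three carbons C3, C4 and C7 make up the allyl chain: silicon stands on one end of it, at C3, and the trifluoromethyl group stands on the other end, at C7.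

Now the changes, silicon side then carbon side. Si9-C3 breaks and Si9-C7 forms, so silicon ends up bonded to the carbon that carries the trifluoromethyl group. Along the chain, C3-C4 rises to a double bond and C4-C7 drops to a single bond. The two methyl groups and the hydrogen stay on Si9, the trifluoromethyl group stays on C7, and no hydrogen changes its carbon.

What is new in the product, `[CH2:3]=[CH:4][C@H:7]([SiH:9](C)C)C(F)(F)F`: C7 bears Si9, the trifluoromethyl group, one hydrogen and C4, and it is drawn as a stereocentre. C3 is a methylene end, double-bonded to C4, in a vinyl group.

B3LYP-D3(BJ)/def2-SVP, gas phase, for energies, geometries and harmonic frequencies alike; in this class one molecule passes through the saddle point, and both barriers count from the reactant at its lowest located minimum. Vibrations keep half a quantum each even at absolute zero: the zero-point energy; its change on the way to the saddle point goes into the barrier. This reaction's barrier: 49.0 kcal/mol in electronic energy, 47.9 kcal/mol with zero-point energy; the correction is -1.1 kcal/mol. In the 145 reactions counted for this class the median correction is -1.1 kcal/mol, four in five from -1.3 kcal/mol to -0.9 kcal/mol. For a further reaction of the class: its electronic barrier less 1.1 kcal/mol, margin 0.2 kcal/mol: enough in at least four of five counted reactions. Here: 47.9 kcal/mol with the median correction, 47.9 kcal/mol by the calculation: 0.0 kcal/mol apart, inside the margin.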